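`CCC(=O)[N-:3][N+:4](C)=[CH2:8].COC[C:5]#[CH:2]`

The bonds to be made are C8-C2 and N3-C5, in `CCC(=O)[N-:3][N+:4](C)=[CH2:8].COC[C:5]#[CH:2]>>CCC(=O)[N:3]1[N:4](C)[CH2:8][CH:2]=[C:5]1COC`. No bond is lost outright. C8-N4 drops to a single bond, and C2-C5, a triple bond on the left of the arrow, is a double bond on the right.

Two molecules stand on the left. In `CCC(=O)[N-:3][N+:4](C)=[CH2:8]`, N3 carries the negative formal charge and the propanoyl group, while N4 carries the positive formal charge, a methyl group and the double bond to C8. In the alkyne `COC[C:5]#[CH:2]`, C5 carries the methoxymethyl group and C2 carries one hydrogen.

The product `CCC(=O)[N:3]1[C:5](COC)=[CH:2][CH2:8][N:4]1C` contains a five-membered ring. Going round it, N3 is joined to N4, N4 to C8, C8 to C2, C2 to C5, and C5 back to N3. C8 is now a methylene group between N4 and C2. The methyl group on N4 and the propanoyl group on N3 stay where they are, and the methoxymethyl group stays on C5. Neither nitrogen carries a formal charge on the right of the arrow.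

The step drawn here, read from left to right, is a 1,3-dipolar cycloaddition of an azomethine imine to an alkyne.

Two conventions apply to all that comes next. Energies are given in electronic energy at B3LYP-D3(BJ)/def2-SVP in the gas phase and a barrier is counted from the complex of the two partners, unless something else is named. Bond orders are Wiberg bond orders in the IAO basis.

Where does the transition state lie? The transition state lies at 33% of the stretch of the path in which the bonds change. The atoms to look at there are C8 and C2, and N3 and C5. 33% into the stretch of the path in which the bonds change, the electronic energy at B3LYP-D3(BJ)/def2-SVP in the gas phase stands at 9.3 kcal/mol above the complex of the two partners; C8-C2 is 2.16 Å long (bond order 0.34), N3-C5 is 2.42 Å long (0.21).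

How high is the barrier? The climb comes out as a 9.3 kcal/mol barrier in electronic energy above the complex of the two partners at B3LYP-D3(BJ)/def2-SVP in the gas phase. Beside it stands a 12.7 kcal/mol barrier in electronic energy above the complex of the two partners at ωB97M-V/def2-TZVP//B3LYP-D3(BJ)/def2-SVP in the gas phase.

How far have the bond changes come at the transition state? Judged by how far the bond changes have come at the transition state, 26% on average (under 40% early, over 60% late), the transition state is early; the per cent of the stretch says where it lies on the way, which is another measure.

C8-C2 joins carbon to carbon, and N3-C5 joins nitrogen to carbon. Do these two bonds change together or one after the other? Along the path C8-C2 changes before N3-C5. C8-C2 reaches half of its change at 42% of the stretch of the path in which the bonds change, and N3-C5 reaches half of its change at 62% of that stretch. The path runs in one stage.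

Look once more at C8 and C2, and at N3 and C5. 74% into the stretch of the path in which the bonds change, the electronic energy at B3LYP-D3(BJ)/def2-SVP in the gas phase stands at 16.0 kcal/mol below the complex of the two partners; C8-C2 is 1.56 Å long (bond order 0.94), N3-C5 is 1.95 Å long (0.68). At 74% of that stretch the path is not yet at its end: the energy there lies 40.6 kcal/mol above the minimum at the product end of the path. The calculation gives a reaction energy that comes to -56.6 kcal/mol in electronic energy between the minima at the two ends of the path at B3LYP-D3(BJ)/def2-SVP in the gas phase.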